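Student: What has to happen in `CC(=O)[N-:2]/[N+:8](C)=[N:7]/C.CC(=O)O[CH:4]=[CH2:9]>>CC(=O)O[C@H:4]1[N:7](C)[N:8](C)[N:2](C(C)=O)[CH2:9]1`, and how high is its barrier in different surroundings?

Tutor: Two new bonds have to be made, N7-C4 and N2-C9, and no bond has to be broken outright. N7-N8 drops to a single bond, and C4-C9 drops to a single bond. Let us find those four changes in the structures, one partner at a time.

Take the nitrogen partner, `CC(=O)[N-:2]/[N+:8](C)=[N:7]/C`. Its spine is a chain of three nitrogens in the order N2, N8, N7. N2 carries an acetyl group and a formal negative charge. N8 carries a methyl group and a formal positive charge. N7 carries a methyl group and is joined to N8 by a double bond. The two ends of the chain, N2 and N7, are the atoms that take up the new bonds.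

The other partner is `CC(=O)O[CH:4]=[CH2:9]`. Its double bond, C4-C9, has two different ends. C4 carries the ester oxygen and one hydrogen, and C9 is a methylene end with two hydrogens.

The reaction as drawn joins N7 to C4 and N2 to C9, so the carbon with the ester oxygen ends up bonded to the methylated nitrogen N7, and the methylene carbon ends up bonded to the acetylated nitrogen N2. Now count around the product, `CC(=O)O[C@@H:4]1[CH2:9][N:2](C(C)=O)[N:8](C)[N:7]1C`: C4, N7, N8, N2, C9 and back to C4 make a ring of five atoms. Each of the three nitrogens carries three single bonds, and the formal charges on N2 and N8 are gone. N7-C4 and N2-C9 form in the same step, through a transition state of exo shape. What remains is the height of the barrier.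

Each number in a solvent rests on single points at the gas-phase geometries, in electronic energy at B3LYP-D3(BJ)/def2-SVP, and is set against the gas phase; the barrier is counted from the complex of the two partners; up to 0.5 kcal/mol counts as about the same. The calculation gives a barrier of 17.5 kcal/mol in the gas phase. In the conductor-like model acetonitrile raises the barrier by 0.4 kcal/mol and toluene raises it by 0.2 kcal/mol: both count as about the same as in the gas phase. In SMD acetonitrile raises the barrier by 0.3 kcal/mol and toluene leaves it unchanged to the tenth of a kcal/mol: both count as about the same as in the gas phase. The conductor-like model and SMD lie within 0.5 kcal/mol of each other in the barrier, for each solvent. The charges are IAO charges. The labelled atoms are, as drawn, the nitrogens N2, N7 and N8 of the chain and the carbons C4 and C9 of the double bond; at them N7-C4 and N2-C9 form, N7-N8 drops to a single bond and C4-C9 drops to a single bond. At the transition state the labelled atoms bear 0.30 e less charge, signs aside, than at the reactant end of the path. Take 100 steps computed alike whose labelled atoms bear over 0.10 e less charge, signs aside, at the transition state: acetonitrile in the conductor-like model lowers the barrier in 31 of them, leaves it about the same in 35 and raises it in 34; this step is among the 35 with about the same barrier; in SMD acetonitrile leaves this step's barrier about the same.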